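Notes to self on the ammonia loss from `C[CH2:3][NH:2][CH:9](C)[NH2:8]`. Start with what the drawing shows. N2 is a secondary amine nitrogen joined to two carbons, C3 and C9. C3 is the methylene carbon of an ethyl group, so it carries a methyl group and the hydrogen H3. C9 carries a methyl group of its own and the free amino nitrogen N8. The chain H3, C3, N2, C9, N8 can close on itself, and these reacting atoms form a ring of five atoms at the transition state.

The labelled reaction is `C[CH2:3][NH:2][CH:9](C)[NH2:8]>>C/[CH:3]=[NH+:2]\[CH-:9]C.[NH3:8]`. C3-H3 breaks. C9-N8 breaks. N8-H3 forms, and ammonia leaves as `N`. What stays is `C/[CH:3]=[NH+:2]\[CH-:9]C`, drawn with a double bond from C3 to N2, a positive formal charge on N2 and a negative one on C9.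

Now what one would expect from the structures alone. The forecaster reasoned that the lone pair on N2 would push toward C9 and help N8 leave. It thought that C3 should be a poor acid, so that N8 would pull H3 off only once it had become basic enough. The forecaster therefore expected C9-N8 to change before C3-H3. The forecaster judged the charged product plus free ammonia to be high in energy, so the transition state should sit late. It argued that the five-atom arrangement would be awkward for moving a hydrogen and that the loss of the bond from carbon to hydrogen would go uncompensated, so it guessed a particular height for the barrier. The forecaster pictured everything crossing one saddle with no intermediate, so the path should run in one stage.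

Conventions before any number: barriers are counted from the minimum at the reactant end of the path; unless something else is named they are given in electronic energy, in the gas phase, at B3LYP-D3(BJ)/def2-SVP. Also, the bond orders are of Wiberg's kind, in the IAO basis and the charges are IAO charges.

Walking from the reactant end, the place to stop is close to the top, where H3 sits between C3 and N8 and the question is how the three changing bonds stand. There, 51% into the stretch of the path in which the bonds change, the electronic energy at B3LYP-D3(BJ)/def2-SVP in the gas phase stands at 69.1 kcal/mol above the minimum at the reactant end of the path; N8-H3 is 1.17 Å long (bond order 0.61), C9-N8 is 2.01 Å long (0.43), C3-H3 is 1.69 Å long (0.33). For the location of the saddle point itself, the transition state comes at 53% of the stretch of the path in which the bonds change. The blind forecast that the transition state would be late holds: judged by how far the bond changes have come, the transition state is late.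

How high is the top? The computed path has a barrier of 69.2 kcal/mol in electronic energy above the minimum at the reactant end of the path at B3LYP-D3(BJ)/def2-SVP in the gas phase. A single-point energy on the same geometry gives a barrier of 74.5 kcal/mol in electronic energy above the minimum at the reactant end of the path at ωB97M-V/def2-TZVP//B3LYP-D3(BJ)/def2-SVP in the gas phase. On the height, the blind forecast of 50.0 kcal/mol for the barrier in electronic energy above the minimum at the reactant end of the path at B3LYP-D3(BJ)/def2-SVP in the gas phase lies 19.2 kcal/mol under the calculated value.

Next question: do the two bonds to H3 move as a pair? In the calculation, along the path N8-H3 and C3-H3 change together. Regarding the sequence of the leaving nitrogen and the hydrogen, the blind forecast that C9-N8 would change before C3-H3 along the path has the numbers leaning against it: the bond orders close to the top put C3-H3 ahead, though the lead is not wide enough on every measure for a firm call.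

Then go on to the product end and look at how much contact is left between ammonia and the fragment it came from, and at where the energy stands. At that end, 98% into the stretch of the path in which the bonds change, the electronic energy at B3LYP-D3(BJ)/def2-SVP in the gas phase stands at 56.0 kcal/mol above the minimum at the reactant end of the path; N8-H3 is 1.03 Å long (bond order 0.85), C9-N8 is 2.43 Å long (0.06), C3-H3 is 2.12 Å long (0.08).

Last thing to note is the shape of the whole profile: the blind forecast that the path would run in one stage holds: the path has a single stage.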